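Three bonds change outright in `[H]/N=[CH:9]/[O:8][CH2:3][O:7]CC>>[O:8]=[CH2:3].[H]/N=[CH:9]/[O:7]CC`: C9-O7 forms, C9-O8 breaks and C3-O7 breaks. C3-O8 rises to a double bond. In the reactant, C9 and C3 are linked through O8, and C3 also holds O7, which carries an ethyl group. The product `[H]/N=[CH:9]/[O:7]CC` has O7 bonded directly to C9, while C3 and O8 make up `[CH2:3]=[O:8]`. In the calculation, the reacting atoms at the saddle point form a ring of four atoms: C9, O8, C3 and O7.

That saddle point and the minima on both sides were optimised at B3LYP-D3(BJ)/def2-SVP; every other level in this discussion is a single point on those geometries. How high is this barrier, and how far does the number differ from level to level? Which way does each shift go? What separates the two ends of the path at each level? The discussion stays with this one saddle point and gives no verdict on any level. The level is B3LYP-D3(BJ)/def2-SVP in the gas phase and the energies are given in electronic energy, unless something else is named; a barrier is counted from the minimum at the reactant end of the path.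

The shifts come first, one functional after another, each counted from the level of the geometry. The first single point shares its basis set with the level of the geometry. Set against B3LYP-D3(BJ)/def2-SVP, B3LYP/def2-SVP//B3LYP-D3(BJ)/def2-SVP raises the barrier, counted from the minimum at the reactant end of the path, by 2.0 kcal/mol, both in electronic energy in the gas phase. The two remaining single points use a second basis set, common to both. For the first of these two, set against B3LYP-D3(BJ)/def2-SVP, M06-2X/def2-TZVP//B3LYP-D3(BJ)/def2-SVP raises the barrier, counted from the minimum at the reactant end of the path, by 1.9 kcal/mol, both in electronic energy in the gas phase. For the second, set against B3LYP-D3(BJ)/def2-SVP, ωB97M-V/def2-TZVP//B3LYP-D3(BJ)/def2-SVP moves the barrier, counted from the minimum at the reactant end of the path, by 0.0 kcal/mol, which counts as about the same, both in electronic energy in the gas phase.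

Now the barriers themselves, in the same order of levels. The reference for all three shifts is a barrier of 61.2 kcal/mol in electronic energy above the minimum at the reactant end of the path at B3LYP-D3(BJ)/def2-SVP in the gas phase. The first single point gives a barrier of 63.2 kcal/mol in electronic energy above the minimum at the reactant end of the path at B3LYP/def2-SVP//B3LYP-D3(BJ)/def2-SVP in the gas phase. Next comes a barrier of 63.1 kcal/mol in electronic energy above the minimum at the reactant end of the path at M06-2X/def2-TZVP//B3LYP-D3(BJ)/def2-SVP in the gas phase. The third single point closes the series with a barrier of 61.2 kcal/mol in electronic energy above the minimum at the reactant end of the path at ωB97M-V/def2-TZVP//B3LYP-D3(BJ)/def2-SVP in the gas phase.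

The reaction energies remain, and they belong to the minima at the two ends of the path. What separates those minima at each level? The level of the geometry yields a reaction energy of 8.0 kcal/mol in electronic energy between the minima at the two ends of the path at B3LYP-D3(BJ)/def2-SVP in the gas phase. From the first single point comes a reaction energy of 7.9 kcal/mol in electronic energy between the minima at the two ends of the path at B3LYP/def2-SVP//B3LYP-D3(BJ)/def2-SVP in the gas phase. With the second single point the figure is a reaction energy of 10.4 kcal/mol in electronic energy between the minima at the two ends of the path at M06-2X/def2-TZVP//B3LYP-D3(BJ)/def2-SVP in the gas phase. The third single point gives a reaction energy of 8.7 kcal/mol in electronic energy between the minima at the two ends of the path at ωB97M-V/def2-TZVP//B3LYP-D3(BJ)/def2-SVP in the gas phase.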